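`CC[C:1](=[CH2:6])[CH:4]=[O:9].C1C[CH:2]=[CH:5]1`

Start with the bonds. C6-C5 forms. O9-C2 forms. Those are the two new bonds, and nothing is cut outright.

Now who carries what. I have `CC[C:1](=[CH2:6])[CH:4]=[O:9]`, where C1 bears the ethyl group, the methylene C6 and the aldehyde carbon C4, and C4 is double-bonded to O9. The partner is `C1C[CH:2]=[CH:5]1`, a four-membered ring whose double bond is C5-C2. The ends of the first molecule are C6 and O9. Each end takes one alkene carbon.

What happens to the bonds in between? C6-C1 drops to a single bond. C4-O9 drops to a single bond. C5-C2 drops to a single bond. C1-C4 rises to a double bond. The product is `CC[C:1]1=[CH:4][O:9][C@@H:2]2CC[C@@H:5]2[CH2:6]1`, with a new six-membered ring joined to the old four-membered one along C2 and C5. Written whole: `CC[C:1](=[CH2:6])[CH:4]=[O:9].C1C[CH:2]=[CH:5]1>>CC[C:1]1=[CH:4][O:9][C@@H:2]2CC[C@@H:5]2[CH2:6]1`.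

At the saddle point the reacting atoms form a ring of six atoms, and the approach is endo. That saddle point and the minima on both sides were optimised at B3LYP-D3(BJ)/def2-SVP. Every other level I look at is a single point on those same geometries.

Now I need energies, so I fix the convention: unless something else is named, an energy here is an electronic energy at B3LYP-D3(BJ)/def2-SVP in the gas phase, and a barrier is counted from the separated molecules.

My questions. How high is the barrier at the geometry's own level? What does each of the other three levels do to that number? Which way, and by how much?

I take the shifts one at a time, beginning with the level that keeps the name of the method and swaps the basis set. Going from B3LYP-D3(BJ)/def2-SVP to B3LYP-D3(BJ)/6-31G(d)//B3LYP-D3(BJ)/def2-SVP, in electronic energy in the gas phase, moves the barrier, counted from the separated molecules, by 0.9 kcal/mol, which counts as about the same.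

Next level in my order. Going from B3LYP-D3(BJ)/def2-SVP to M06-2X/def2-TZVP//B3LYP-D3(BJ)/def2-SVP, in electronic energy in the gas phase, raises the barrier, counted from the separated molecules, by 6.5 kcal/mol.

Then the remaining one. Going from B3LYP-D3(BJ)/def2-SVP to PBE0-D3(BJ)/def2-TZVP//B3LYP-D3(BJ)/def2-SVP, in electronic energy in the gas phase, raises the barrier, counted from the separated molecules, by 1.1 kcal/mol.

Now the barriers themselves, same order of levels. In the calculation, the barrier in electronic energy above the separated molecules in the gas phase, always with the saddle point and the minima on both sides as optimised at B3LYP-D3(BJ)/def2-SVP, comes to 16.7 kcal/mol at B3LYP-D3(BJ)/def2-SVP, 15.8 kcal/mol at B3LYP-D3(BJ)/6-31G(d), 23.2 kcal/mol at M06-2X/def2-TZVP and 17.8 kcal/mol at PBE0-D3(BJ)/def2-TZVP.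

What does the step give back once both bonds are closed? I go through the levels again. At the geometry's own level I find a reaction energy of -34.5 kcal/mol in electronic energy between the separate, relaxed molecules of the two sides at B3LYP-D3(BJ)/def2-SVP in the gas phase. With the other basis set there is a reaction energy of -34.1 kcal/mol in electronic energy between the separate, relaxed molecules of the two sides at B3LYP-D3(BJ)/6-31G(d)//B3LYP-D3(BJ)/def2-SVP in the gas phase. The third level has a reaction energy of -33.0 kcal/mol in electronic energy between the separate, relaxed molecules of the two sides at M06-2X/def2-TZVP//B3LYP-D3(BJ)/def2-SVP in the gas phase. The fourth comes out with a reaction energy of -36.7 kcal/mol in electronic energy between the separate, relaxed molecules of the two sides at PBE0-D3(BJ)/def2-TZVP//B3LYP-D3(BJ)/def2-SVP in the gas phase.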